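What happens to the atoms of this sulfilimine as it splits, and how should I read the barrier of that step?

Good question, and the drawing is the place to begin: `CC[S:9]([CH2:6][CH3:4])=[N:1]C(=O)c1ccccc1Cl>>[CH2:4]=[CH2:6].CC[S:9][NH:1]C(=O)c1ccccc1Cl`. On the left, S9 has three neighbours. One is a labelled ethyl group, with C6 bound to sulfur and C4 as its methyl end. Another is a second ethyl group, which carries no labels. The third is N1, joined to sulfur by a drawn double bond. N1 bears no hydrogen in the reactant, and its other neighbour is a carbonyl carbon. That carbon belongs to a benzoyl group with a chlorine on the ring position next to the carbonyl attachment. H4 is one of the three hydrogens on C4.

As drawn, from left to right, this step is a syn elimination of a sulfilimine over five centres, the nitrogen taking the beta hydrogen, giving an alkene and a sulfenamide.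

Now take the changes atom by atom. At C4, H4-C4 breaks, and at the nitrogen, H4-N1 forms. At sulfur, C6-S9 breaks. Between the two carbons of the labelled ethyl group, C4-C6, drawn single in the reactant, rises to a double bond. Two molecules result. C4 and C6 are now the two methylene ends of ethene. In the sulfenamide, N1 bears the former H4, and the sulfur-nitrogen bond is drawn single.

The two barriers are taken from the reactant at its lowest located minimum; one level serves throughout, B3LYP-D3(BJ)/def2-SVP in the gas phase, for geometries and harmonic frequencies too; in this class one molecule passes through the saddle point. At absolute zero the vibrations still hold energy, the zero-point energy; its change up to the saddle point corrects the electronic barrier. This step's barrier is 24.5 kcal/mol in electronic energy and 20.6 kcal/mol with zero-point energy: a correction of -3.9 kcal/mol. A median correction of -3.7 kcal/mol comes from 95 counted steps of the class; the range -3.9 kcal/mol to -3.5 kcal/mol covers four of five; the step told here lies at the lower end of that range. With 3.7 kcal/mol taken off, the electronic barrier met the barrier with zero-point energy within 0.2 kcal/mol in at least four of five counted steps; the same serves for a further step of the class. Here: 24.5 kcal/mol less 3.7 kcal/mol leaves 20.8 kcal/mol, against 20.6 kcal/mol computed: 0.2 kcal/mol apart, inside the margin.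

How often such an estimate holds was counted on some computed cases of the class; for further cases it may hold less often.

B3LYP-D3(BJ)/def2-SVP puts this step's electronic barrier too low: on the same geometries ωB97M-V/def2-TZVP gives 35.4 kcal/mol.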